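The sulfide `COCC[S:6]C` has a sulfur atom, S6, that carries a methyl group and a two-carbon chain ending in a methoxy group. The chloride `CCC[CH2:4][Cl:1]` has a primary carbon, C4, that carries Cl1 and a propyl chain. The step as drawn is `COCC[S:6]C.CCC[CH2:4][Cl:1]>>CCC[CH2:4][S@@+:6](C)CCOC.[Cl-:1]`. The step drawn here, read from left to right, is a bimolecular alkylation of a sulfide by an alkyl halide to a sulfonium salt. The bond S6-C4 forms and C4-Cl1 breaks in the same step, which leaves S6 as the formally positive centre of `CCCC[S@@+](C)CCOC` and Cl1 as the free anion `[Cl-]`.

From these structures one would expect back-side approach at the primary carbon to be easy. The forecaster judged that the ether oxygen should be too far away to take part in bonding. The forecaster reasoned that sulfur should be a moderately good nucleophile and that chloride should be a moderate leaving group. For the products, the forecaster expected the separated ions to lie below the reactants. It reasoned that the solvent should stabilise both ions strongly, and that a carbon-sulfur bond should replace a carbon-chlorine bond of comparable strength.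

What follows is electronic energy at ωB97M-V/def2-TZVP on geometries from B3LYP-D3(BJ)/ma-def2-SVP (with p functions on hydrogen) in a conductor-like polarizable continuum model of acetonitrile wherever nothing else is named, with each barrier counted from the separated molecules; the geometries were optimised in that medium too. For the saddle point, the calculation finds a barrier in electronic energy above the separated molecules at ωB97M-V/def2-TZVP//B3LYP-D3(BJ)/ma-def2-SVP (with p functions on hydrogen) in a conductor-like polarizable continuum model of acetonitrile that comes to 20.8 kcal/mol. The blind forecast of 24.0 kcal/mol for the barrier in electronic energy above the separated molecules at ωB97M-V/def2-TZVP//B3LYP-D3(BJ)/ma-def2-SVP (with p functions on hydrogen) in a conductor-like polarizable continuum model of acetonitrile came out 3.2 kcal/mol too high.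

That figure is only the first of several for the same saddle point. The next kind of energy yields a barrier in electronic energy with zero-point energy above the separated molecules at ωB97M-V/def2-TZVP//B3LYP-D3(BJ)/ma-def2-SVP (with p functions on hydrogen) in a conductor-like polarizable continuum model of acetonitrile that comes to 20.5 kcal/mol. The enthalpy of activation is the difference in enthalpy between the saddle point and the separated reactants, where enthalpy collects the electronic energy, the zero-point energy and the thermal terms at constant pressure. For this step the thermal terms give a barrier in enthalpy above the separated molecules at ωB97M-V/def2-TZVP//B3LYP-D3(BJ)/ma-def2-SVP (with p functions on hydrogen) in a conductor-like polarizable continuum model of acetonitrile that comes to 21.0 kcal/mol. The free-energy treatment yields a barrier in free energy (harmonic, 1 atm) above the separated molecules at ωB97M-V/def2-TZVP//B3LYP-D3(BJ)/ma-def2-SVP (with p functions on hydrogen) in a conductor-like polarizable continuum model of acetonitrile that comes to 30.9 kcal/mol. The treatment of low modes then yields a barrier in free energy (low modes after Grimme, 1 atm) above the separated molecules at ωB97M-V/def2-TZVP//B3LYP-D3(BJ)/ma-def2-SVP (with p functions on hydrogen) in a conductor-like polarizable continuum model of acetonitrile that comes to 32.8 kcal/mol. A change of standard state comes next, and it yields a barrier in free energy (harmonic, 1 M) above the separated molecules at ωB97M-V/def2-TZVP//B3LYP-D3(BJ)/ma-def2-SVP (with p functions on hydrogen) in a conductor-like polarizable continuum model of acetonitrile that comes to 29.0 kcal/mol for the harmonic treatment. The low-mode treatment has a barrier in free energy (low modes after Grimme, 1 M) above the separated molecules at ωB97M-V/def2-TZVP//B3LYP-D3(BJ)/ma-def2-SVP (with p functions on hydrogen) in a conductor-like polarizable continuum model of acetonitrile that comes to 30.9 kcal/mol.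

The functional can be exchanged while the structures stay fixed. On the geometries optimised at B3LYP-D3(BJ)/ma-def2-SVP (with p functions on hydrogen), the saddle point's and those of the minima on both sides, the barrier in electronic energy above the separated molecules in a conductor-like polarizable continuum model of acetonitrile comes to 12.4 kcal/mol at B3LYP-D3(BJ)/ma-def2-SVP (with p functions on hydrogen), 21.7 kcal/mol at M06-2X/def2-TZVP, 18.3 kcal/mol at PBE0-D3(BJ)/def2-TZVP and 20.8 kcal/mol at ωB97M-V/def2-TZVP.

The surroundings of the molecules are the last thing varied, in three comparisons. In the first comparison, going from the gas phase to a conductor-like polarizable continuum model of dichloromethane at B3LYP-D3(BJ)/ma-def2-SVP (with p functions on hydrogen), both on the geometries optimised in a conductor-like polarizable continuum model of acetonitrile, in electronic energy, lowers the barrier, counted from the separated molecules, by 8.6 kcal/mol. In the second, going from the gas phase to a conductor-like polarizable continuum model of acetonitrile at B3LYP-D3(BJ)/ma-def2-SVP (with p functions on hydrogen), both on the geometries optimised in a conductor-like polarizable continuum model of acetonitrile, in electronic energy, lowers the barrier, counted from the separated molecules, by 9.7 kcal/mol. In the third, going from the gas phase to a conductor-like polarizable continuum model of water at B3LYP-D3(BJ)/ma-def2-SVP (with p functions on hydrogen), both on the geometries optimised in a conductor-like polarizable continuum model of acetonitrile, in electronic energy, lowers the barrier, counted from the separated molecules, by 9.9 kcal/mol.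

The path leads on to the products. The step closes with a reaction energy in electronic energy between the minima at the two ends of the path at ωB97M-V/def2-TZVP//B3LYP-D3(BJ)/ma-def2-SVP (with p functions on hydrogen) in a conductor-like polarizable continuum model of acetonitrile that comes to -5.8 kcal/mol. The same two ends show a reaction energy in electronic energy between the minima at the two ends of the path at B3LYP-D3(BJ)/ma-def2-SVP (with p functions on hydrogen) in a conductor-like polarizable continuum model of acetonitrile that comes to -9.7 kcal/mol. The two sides then have a reaction energy in electronic energy between the separate, relaxed molecules of the two sides at ωB97M-V/def2-TZVP//B3LYP-D3(BJ)/ma-def2-SVP (with p functions on hydrogen) in a conductor-like polarizable continuum model of acetonitrile that comes to -1.5 kcal/mol. The blind forecast of -4.0 kcal/mol for the reaction energy in electronic energy between the separate, relaxed molecules of the two sides at ωB97M-V/def2-TZVP//B3LYP-D3(BJ)/ma-def2-SVP (with p functions on hydrogen) in a conductor-like polarizable continuum model of acetonitrile came out 2.5 kcal/mol too low.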